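How does `C#[N+][CH2-]` add to `C=C(CO)C(=O)OC`: which of its ends bonds to which alkene carbon, and how high is each barrier?

Let us begin with what the drawings show. In `[CH:3]#[N+:9][CH2-:2]` the nitrogen N9 carries the formal positive charge and stands between two carbons. C3 is tied to it by a triple bond and has one hydrogen, while C2 is a methylene end with the formal negative charge. In `COC(=O)[C:4](CO)=[CH2:8]` the double bond joins C4 and C8. C4 bears both substituents, the ester group and the hydroxymethyl group, and C8 is a plain methylene end with two hydrogens.

Each end of the three-atom unit has to find one end of the double bond, and that can happen in two ways. On path 2, C3-C4 and C2-C8 form and give `COC(=O)[C@@:4]1(CO)[CH:3]=[N:9][CH2:2][CH2:8]1`. On path 1, C3-C8 and C2-C4 form and give `COC(=O)[C@:4]1(CO)[CH2:8][CH:3]=[N:9][CH2:2]1`. On both, C4-C8 drops to a single bond, C3-N9 drops to a double bond and C4 ends up joined to four carbons. Each product holds a five-membered ring, and you can tell the two rings apart at a glance. In `COC(=O)[C@@:4]1(CO)[CH:3]=[N:9][CH2:2][CH2:8]1` the carbon-nitrogen double bond stands next to C4, whereas in `COC(=O)[C@:4]1(CO)[CH2:8][CH:3]=[N:9][CH2:2]1` C2 and C8 lie between that double bond and C4.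

What would one expect from the structures alone? A blind forecast was made, and its reasoning is worth following. The forecaster reasoned that the ylide would react through its highest occupied orbital, but was probably mistaken in putting the largest coefficient on C2, since in this ylide it is usually placed on C3. The forecaster thought that the ester group would concentrate the empty orbital on C8, and that the two substituents would shield C4. It reasoned that path 2 would pair C2 with C8 and bring the slim C3 end to C4. From its premise about C2, it argued that path 1 would reverse this pairing and lose the best overlap. The forecaster expected that path 2 would have the lower barrier, and it reasoned that the gap would be a clear one.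

One convention comes next: the level is ωB97M-V/def2-TZVP//B3LYP-D3(BJ)/def2-SVP in the gas phase and the energies are given in electronic energy, unless something else is named; a barrier is counted from the separated molecules. On the ordering of the two paths, the blind forecast that path 2 would have the lower barrier does not hold: the barrier in electronic energy above the separated molecules at ωB97M-V/def2-TZVP//B3LYP-D3(BJ)/def2-SVP in the gas phase on path 2, 1.0 kcal/mol, is higher than that on path 1, -0.4 kcal/mol. The blind forecast of 3.0 kcal/mol for the gap by which path 2 would lie below the other, both barriers taken in electronic energy above the separated molecules at ωB97M-V/def2-TZVP//B3LYP-D3(BJ)/def2-SVP in the gas phase, came out 4.4 kcal/mol too large.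

Now let us walk up to each saddle point and look at the bonds being made. One definition will help here: by bond order is meant the Wiberg bond order in the IAO basis, at B3LYP-D3(BJ)/def2-SVP. Take the structure that leads to `COC(=O)[C@@:4]1(CO)[CH:3]=[N:9][CH2:2][CH2:8]1`, where C3-C4 at the transition state of path 2, 2.49 Å, is longer than C2-C8, 2.44 Å. In terms of bond change, C3-C4 stands at 16% of its change in bond order at the transition state of path 2, and C2-C8 stands at 25% of its change in bond order. Then turn to the structure that leads to `COC(=O)[C@:4]1(CO)[CH2:8][CH:3]=[N:9][CH2:2]1`, where C2-C4 at the transition state of path 1, 2.72 Å, is longer than C3-C8, 2.29 Å. Its bond changes read alongside: C3-C8 stands at 26% of its change in bond order at the transition state of path 1, and C2-C4 stands at 13% of its change in bond order. Where do these structures stand along their paths? The transition state is early in both paths.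

Which way round, then, for your question? Path 1 is favoured over path 2, of the paths computed: the barrier in electronic energy above the separated molecules at ωB97M-V/def2-TZVP//B3LYP-D3(BJ)/def2-SVP in the gas phase of path 1 lies 1.4 kcal/mol below that of path 2.

What about the two ring products themselves? The reaction energy in electronic energy between the separate, relaxed molecules of the two sides at ωB97M-V/def2-TZVP//B3LYP-D3(BJ)/def2-SVP in the gas phase on path 2, -75.9 kcal/mol, is higher than that on path 1, -77.8 kcal/mol.

One more look at the barriers, with the method that optimised the structures: the barrier in electronic energy above the separated molecules at B3LYP-D3(BJ)/def2-SVP in the gas phase on path 2, -3.1 kcal/mol, is higher than that on path 1, -5.6 kcal/mol.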